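`CC(NC(C(N(C[CH:1]=[CH2:3])c1[c:6]c(c(-c2n[nH]cn2)cc1)OC)=O)=O)(C)C`

Two bonds concern you in this step, C3-C6 and C3-C1, and here they are as drawn: `CC(NC(C(N(C[CH:1]=[CH2:3])c1[c:6]c(c(-c2n[nH]cn2)cc1)OC)=O)=O)(C)C>>[CH:1]1[CH2:3][c:6]2c(OC)c(-c3nc[nH]n3)ccc2N(C(=O)C(=O)NC(C)(C)C)C1`. What has to be made? C3-C6 forms, joining the terminal carbon of the allyl group to the ring carbon C6. And what becomes of the double bond? C3-C1 becomes single, and the drawn product carries its unpaired electron on C1. Nothing breaks outright. In kind, the step is a closure of a six-membered ring by an aryl radical at an allyl group.

Now look at the neighbours. In the reactant, C6 is the ring carbon with the unpaired electron, and it bears no hydrogen. On one side it touches the ring carbon that holds the nitrogen, and on the other the ring carbon that holds the methoxy group. The nitrogen carries the allyl chain and also a chain of two carbonyl groups ending in a tert-butyl amide. The triazole ring stands on the next ring carbon beyond the methoxy group.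

You now have two questions. How close are C3 and C6 at the saddle point? And how long is C3-C1 there? Take the double bond in the reactant: it shows a C3-C1 distance of 1.32 Å at the reactant end. For the transition state, the computation shows C3-C6 measuring 2.28 Å at the transition state and a C3-C1 distance of 1.35 Å in the transition structure. The product has C3-C6 of length 1.51 Å in the path's last minimum and a C3-C1 distance of 1.49 Å in the path's last minimum.

Now for the energies: values are gas-phase electronic energy, counted from the minimum on the reactant side. Behind energies and geometries stands OrbMol v2, which is a neural network potential. How high does the barrier lie? This step has a barrier that comes to 5.8 kcal/mol. And where does the step finish? The calculation arrives at a reaction energy of -37.8 kcal/mol from the first minimum to the last. The barrier belongs to one initial conformer. The potential mimics ωB97M-V with def2-TZVPD.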